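What does swapping the (trimethylsilyl)methyl group of `C/[N:1]=[CH:6]/[CH:9]=[CH:5]\[O:2][C:7](=O)C[Si](C)(C)C` for the 4-bromophenyl group of `C/N=C/C=C\OC(=O)c1ccc(Br)cc1` do to the barrier of this acyl shift?

Let us begin with what the drawings show. In both molecules C7 is a carbonyl carbon joined to O2. From O2 a chain runs through C5, C9 and C6 to the nitrogen N1, which carries a methyl group. For the first member the step is `C[Si](C)(C)C[C:7](=O)[O:2]/[CH:5]=[CH:9]\[CH:6]=[N:1]\C>>C[Si](C)(C)C[C:7](=O)[N:1](C)/[CH:6]=[CH:9]\[CH:5]=[O:2]`, and the second member makes the same changes. N1-C7 forms and O2-C7 breaks. Along the chain, C6-C9 and C5-O2 each rise to a double bond, while N1-C6 and C9-C5 each drop to a single bond. The group that differs stands on C7, the one atom that both gains a bond and loses a bond.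

The forecaster reasoned that the 4-bromophenyl ring would be conjugated with the carbonyl and would lose that conjugation as C7 pyramidalized. It judged the bromine too weak to make up for that loss. The forecaster argued that the (trimethylsilyl)methyl group would have no conjugation to lose. It thought that the donation from this group would only slightly disfavour attack at C7. The forecaster concluded that the (trimethylsilyl)methyl member should have the lower barrier. It expected the donation and the bromine each to trim the gap.

The level is ωB97M-V/def2-TZVP//B3LYP-D3(BJ)/def2-SVP in the gas phase and the energies are given in electronic energy, unless something else is named; a barrier is counted from the reactant at its lowest located minimum. The blind forecast that the (trimethylsilyl)methyl member would have the lower barrier does not hold: the barrier in electronic energy above the reactant at its lowest located minimum at ωB97M-V/def2-TZVP//B3LYP-D3(BJ)/def2-SVP in the gas phase for the 4-bromophenyl member, 14.2 kcal/mol, is lower than that for the (trimethylsilyl)methyl member, 16.7 kcal/mol. On the size of the gap, the blind forecast of 2.0 kcal/mol for the gap by which the (trimethylsilyl)methyl member would lie below the other, both barriers taken in electronic energy above the reactant at its lowest located minimum at ωB97M-V/def2-TZVP//B3LYP-D3(BJ)/def2-SVP in the gas phase, came out 4.5 kcal/mol too large. Stated from one member to the other, the barrier in electronic energy above the reactant at its lowest located minimum at ωB97M-V/def2-TZVP//B3LYP-D3(BJ)/def2-SVP in the gas phase of the 4-bromophenyl member lies 2.5 kcal/mol below that of the (trimethylsilyl)methyl member.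

Now let us put the two transition states side by side. Bond orders are Wiberg bond orders in the IAO basis, at B3LYP-D3(BJ)/def2-SVP. Begin with the two bonds at C7, the atom that carries the group. For N1-C7 and O2-C7, the two members are about the same in the mean share of their change in bond order that the two forming and breaking bonds have made, the share of its change in bond order that N1-C7 has made and the share of its change in bond order that O2-C7 has made, all at the transition state. The transition state is early in both members.

How evenly do the bonds change across the whole step? The synchronicity at the transition state of the 4-bromophenyl member, 0.78, is smaller than that at the transition state of the (trimethylsilyl)methyl member, 0.85.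

And where does the step end? The reaction energy in electronic energy between the separate, relaxed molecules of the two sides at ωB97M-V/def2-TZVP//B3LYP-D3(BJ)/def2-SVP in the gas phase for the (trimethylsilyl)methyl member, -3.3 kcal/mol, is lower than that for the 4-bromophenyl member, -2.2 kcal/mol.

One further look goes to the method behind the optimised structures: the barrier in electronic energy above the reactant at its lowest located minimum at B3LYP-D3(BJ)/def2-SVP in the gas phase for the (trimethylsilyl)methyl member, 13.7 kcal/mol, is higher than that for the 4-bromophenyl member, 12.6 kcal/mol.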